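In `CC(=O)[C:4](C)=[N+:6]=[N-:8].C[C:1]#[C:3]Br>>CC(=O)[C@@:4]1(C)[N:6]=[N:8][C:3](Br)=[C:1]1C`, the bonds that have to be made are C4-C1 and N8-C3, and no bond breaks outright on the way from the left side to the right.

As drawn, from left to right, this step is a 1,3-dipolar cycloaddition of a diazo compound to an alkyne.

One reactant is a ketone in which C4, the carbon next to the carbonyl group, carries a methyl group and the diazo unit, with the formal positive charge on N6 and the formal negative charge on N8. The other reactant is an alkyne with the triple bond C1-C3, where C1 bears a methyl group and C3 a bromine atom. The product is a neutral ring of five atoms, made up of C4, N6, N8, C3 and C1. C4-N6 drops to a single bond, and C1-C3, a triple bond on the reactant side, is a ring double bond on the product side. N6 and N8 carry no formal charge in the product. C4 holds four different groups there, namely the acetyl group, a methyl group, N6 and C1, and the product is drawn as one enantiomer with that centre defined.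

The two levels differ in how the energy is computed, not in the structures: the geometries are those of B3LYP-D3(BJ)/def2-SVP; all energies are electronic energies in the gas phase; by reaction energy is meant the difference between the separate, relaxed molecules of the two sides.

This step's reaction energy is -48.1 kcal/mol at M06-2X/def2-TZVP and -54.6 kcal/mol at ωB97M-V/def2-TZVP: the reaction energy shifts by -6.5 kcal/mol.

In this class, with 479 steps counted, the same change of level shifts the reaction energy by -5.3 kcal/mol in the median, by -6.2 kcal/mol to -4.4 kcal/mol in eight of ten; this step is among those counted and lies under that span.

On a further step of the class, take 5.3 kcal/mol off its reaction energy at M06-2X/def2-TZVP to estimate the one at ωB97M-V/def2-TZVP, allowing 0.9 kcal/mol (how far that span reaches from its median); such a margin covers the move from one level to the other and says nothing of the error left at the second.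

For this step the rule yields -48.1 kcal/mol less 5.3 kcal/mol, that is -53.4 kcal/mol; at ωB97M-V/def2-TZVP the calculation gives -54.6 kcal/mol; the two values lie 1.2 kcal/mol apart, outside the margin.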